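The starting molecule is an open chain: an imine whose carbon carries two methyl groups, its nitrogen bound to an alkene carbon that also bears an amino group, and the other alkene carbon carries a methyl group. The product is a bicycle of two fused three-membered rings.

`C[C:4](C)=[N:1]/[C:5](N)=[CH:3]/C>>C[C:4]1(C)[N:1]2[C:5]1(N)[CH:3]2C`

Two bonds form, C5-C4 and C3-N1. The reacting atoms make a ring of four atoms at the transition state.

In the order reactant end of the path, transition state, product end, the bonds that change have these Wiberg orders (IAO basis, at B3LYP-D3(BJ)/def2-SVP): C5-C4 0.00, 0.70, 0.94; C3-N1 0.05, 0.45, 0.95; C5-C3 1.68, 1.29, 0.96; C4-N1 1.83, 1.20, 0.91.

C5-C4 joins the amino-bearing carbon to the carbon with the two methyl groups, and C3-N1 joins the methyl-bearing alkene carbon to the imine nitrogen. In the calculation, among the bonds that form or break the one furthest along at the transition state is C5-C4, which forms, at 74% of its change in bond order; the one least far along is C3-N1, which forms, at 44%.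

In e, and once more in the order reactant end of the path, transition state, product end, the labelled atoms bear these IAO charges, at B3LYP-D3(BJ)/def2-SVP: C5 0.21, 0.18, 0.15; C3 -0.27, -0.04, -0.01; N1 -0.29, -0.43, -0.34; C4 0.20, 0.15, 0.11.

N1 is the imine nitrogen, which stands between C4 and C5 in the chain and sits at the fusion of both rings in the product. For this atom the computed charges show that the largest shift toward negative charge among the labelled atoms on the way to the transition state is N1's: 0.14 e.

C3 is the alkene carbon at the chain's end, with one hydrogen and one methyl group on it. By the same charges, on the way to the transition state C3 has become more positive by 0.23 e: the largest such shift among the labelled atoms.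

Of the whole shift in charge on the labelled atoms the larger part lies before the transition state.

The Wiberg orders of an atom's own changing bonds, summed at the reactant end of the path, then at the transition state, then at the product end: N1 (C3-N1 and C4-N1): 1.88, 1.65, 1.86, with its lowest value at the transition state; C3 (C3-N1 and C5-C3): 1.73, 1.74, 1.91, with a value at the transition state that is neither its lowest nor its highest by as much as 0.10.

For the closing of both rings in the same step, the calculation finds a barrier of 68.6 kcal/mol in electronic energy above the minimum at the reactant end of the path at ωB97M-V/def2-TZVP//B3LYP-D3(BJ)/def2-SVP in the gas phase.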